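Which bonds change in this step, atom by atom, and what does the calculation say about its barrier?

Start with the drawing, `Clc1ccccc1[C:4]1=[CH:1][CH2:3][N:7]=[N:6][CH2:8]1>>Clc1ccccc1[C:4]([CH:1]=[CH2:3])=[CH2:8].[N:7]#[N:6]`: C4 carries a benzene ring with a chlorine on the carbon next to the point of attachment, and C1 beside it carries one hydrogen.

As drawn, from left to right, this step is a retro-Diels-Alder loss of dinitrogen from a 3,6-dihydropyridazine to a diene.

The reactant is a six-membered ring of four carbons and two nitrogens. C3 and C8 are methylene carbons, and each is bonded to one nitrogen of the pair N6 and N7, which a double bond joins. C1-C4 is the ring's carbon-carbon double bond, and C4 also bonds to C8. Two bonds break: C3-N7 and C8-N6. Their loss opens the ring and frees the two nitrogens as dinitrogen, with N6-N7 rising to a triple bond. The carbon skeleton becomes the open diene: C3-C1 rises to a double bond, C4-C8 rises to a double bond, and C1-C4 drops to a single bond.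

Nothing was optimised in a solvent model: the gas-phase geometries are kept, and the energy in such a model is computed on them as they are; the barriers told here are electronic energies, all at B3LYP-D3(BJ)/def2-SVP; the zero of every barrier is the reactant at its lowest located minimum.

From the gas phase to a conductor-like polarizable continuum model of toluene this step's barrier goes from 11.1 kcal/mol to 12.0 kcal/mol: a change of +0.9 kcal/mol.

With 345 steps of this class counted, the shifts centre on a median of +1.0 kcal/mol, with eight of ten inside +0.5 kcal/mol to +1.2 kcal/mol; this step, itself counted, lies within that span.

As for a further step of this class, the estimate of the barrier in the conductor-like model of toluene is the value in the gas phase plus 1.0 kcal/mol; that estimate has a margin of 0.5 kcal/mol, the farthest that the span runs from its median; such a margin leaves the continuum model's own error aside.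

For the step at hand, 11.1 kcal/mol plus 1.0 kcal/mol gives 12.1 kcal/mol; the calculation in the conductor-like model of toluene gives 12.0 kcal/mol, and that leaves 0.1 kcal/mol, inside the margin; without the 1.0 kcal/mol of the rule the gap is 0.9 kcal/mol.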